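Question: how high is the barrier for the addition of `CC(=O)C#[N+][O-]` to `C=CCC=C`, and what does that number depend on?

Start with the structures as drawn. In the dipole `CC(=O)[C:9]#[N+:3][O-:1]`, C9 carries an acetyl group and is triply bonded to N3, which bears the formal positive charge; O1 bears the negative one. In `C=CC[CH:5]=[CH2:8]`, C5 carries the allyl chain and C8 is a methylene end; the other double bond of the chain takes no part. C9-C5 forms and O1-C8 forms, and the product `C=CC[C@H:5]1[CH2:8][O:1][N:3]=[C:9]1C(C)=O` holds a ring of five atoms with the allyl chain on the carbon next to C9.

The forecaster reasoned that the acetyl group would pull electron density out of the dipole and make it more electrophilic toward the plain alkene, so that the barrier should lie below that of an alkyl-substituted dipole. It thought that the allyl chain would act like any alkyl group. The reaction energy was expected to be strongly negative because pi bonds would be traded for two sigma bonds and a ring. The forecaster argued that lost conjugation between the acetyl group and C9 should trim it somewhat, but that premise is mistaken: in the product the acetyl group is still conjugated with the C9-N3 double bond.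

A convention comes next: what follows is electronic energy at ωB97M-V/def2-TZVP on geometries from B3LYP-D3(BJ)/def2-SVP in the gas phase wherever nothing else is named, with each barrier counted from the separated molecules. For this saddle point the calculation gives a barrier of 10.5 kcal/mol in electronic energy above the separated molecules at ωB97M-V/def2-TZVP//B3LYP-D3(BJ)/def2-SVP in the gas phase. On the barrier, the blind forecast of 11.0 kcal/mol for the barrier in electronic energy above the separated molecules at ωB97M-V/def2-TZVP//B3LYP-D3(BJ)/def2-SVP in the gas phase lies 0.5 kcal/mol over the calculated value and counts as a hit. Between the two sides of the equation lies a reaction energy of -54.5 kcal/mol in electronic energy between the separate, relaxed molecules of the two sides at ωB97M-V/def2-TZVP//B3LYP-D3(BJ)/def2-SVP in the gas phase. The blind forecast of -48.0 kcal/mol for the reaction energy in electronic energy between the separate, relaxed molecules of the two sides at ωB97M-V/def2-TZVP//B3LYP-D3(BJ)/def2-SVP in the gas phase lies 6.5 kcal/mol over the calculated value.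

Now the kind of energy. With vibrations at rest included, going from electronic energy to electronic energy with zero-point energy at B3LYP-D3(BJ)/def2-SVP in the gas phase moves the barrier, counted from the separated molecules, by 0.8 kcal/mol, which counts as about the same. As for the enthalpy, going from electronic energy to enthalpy at B3LYP-D3(BJ)/def2-SVP in the gas phase moves the barrier, counted from the separated molecules, by 0.3 kcal/mol, which counts as about the same. Then comes the free energy, where going from electronic energy to free energy (harmonic, 1 atm) at B3LYP-D3(BJ)/def2-SVP in the gas phase raises the barrier, counted from the separated molecules, by 12.8 kcal/mol, and the saddle point stands at a barrier of 23.3 kcal/mol in free energy (harmonic, 1 atm) above the separated molecules at ωB97M-V/def2-TZVP//B3LYP-D3(BJ)/def2-SVP in the gas phase. The treatment of low modes after Grimme gives each vibration an entropy between that of a harmonic oscillator and that of a free rotor, closer to the rotor the softer the vibration, while zero-point energy and enthalpy stay harmonic. Treated that way, the same saddle point has a barrier of 24.2 kcal/mol in free energy (low modes after Grimme, 1 atm) above the separated molecules at ωB97M-V/def2-TZVP//B3LYP-D3(BJ)/def2-SVP in the gas phase. Changing the standard state leads to a barrier of 21.4 kcal/mol in free energy (harmonic, 1 M) above the separated molecules at ωB97M-V/def2-TZVP//B3LYP-D3(BJ)/def2-SVP in the gas phase and, with the Grimme treatment, to a barrier of 22.3 kcal/mol in free energy (low modes after Grimme, 1 M) above the separated molecules at ωB97M-V/def2-TZVP//B3LYP-D3(BJ)/def2-SVP in the gas phase.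

Finally the level of theory, on unchanged geometries: the barrier in electronic energy above the separated molecules in the gas phase, always with the saddle point and the minima on both sides as optimised at B3LYP-D3(BJ)/def2-SVP, comes to 5.6 kcal/mol at B3LYP-D3(BJ)/def2-SVP, 8.3 kcal/mol at B3LYP-D3(BJ)/def2-TZVP, 9.1 kcal/mol at M06-2X/6-31G(d), 12.4 kcal/mol at ωB97X-D/def2-TZVP and 10.5 kcal/mol at ωB97M-V/def2-TZVP.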